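Bonds to make and break in `C[N+:4](C)([C@@H:3](C1OCCO1)[CH:5]=[CH2:8])[O-:6]>>C[N:4](C)[O:6][CH2:8]/[CH:5]=[CH:3]/C1OCCO1`: C8-O6 is the one to make, C3-N4 the one to break. The step drawn here, read from left to right, is a [2,3]-Meisenheimer rearrangement of an allylic amine oxide. Note to self, start with the reactant and read the drawing atom by atom. N4 carries a formal plus charge and has four partners: two methyl groups, O6 and C3. O6 carries the formal minus charge and is bound to N4 alone. C3 is a stereocentre as drawn, and its four partners are N4, a hydrogen, C5 and a ring carbon. That ring has five members, three carbons and two oxygens, and the carbon attached to C3 stands between the two oxygens. C5 is a methine carbon, double-bonded to C8, and C8 is the methylene end of this vinyl group. The reacting atoms make an open chain of five in the reactant: O6, N4, C3, C5, C8. In the same step, C8-C5 drops to a single bond and C5-C3 rises to a double bond. What is new in the product `C[N:4](C)[O:6][CH2:8]/[CH:5]=[CH:3]/C1OCCO1`: O6 now bears the methylene carbon C8, the formal charges are gone, and C3 is a trans alkene carbon bearing a hydrogen and the ring carbon, its stereocentre gone. The two barriers are taken from the reactant at its lowest located minimum; one level serves throughout, B3LYP-D3(BJ)/def2-SVP, for geometries and harmonic frequencies too; free energies are for an ideal gas at 1 atm, 298.15 K; in this class one molecule passes through the saddle point. From electronic to Gibbs free energy a barrier adds three changes: zero-point energy, thermal enthalpy, and entropy times minus the temperature. In free energy the barrier of this step reads 9.2 kcal/mol, in electronic energy 9.7 kcal/mol: they differ by the correction, -0.5 kcal/mol. 91 of this class's steps give a median correction of -1.2 kcal/mol; their middle four fifths span -2.1 kcal/mol to -0.3 kcal/mol; the step told here lies inside that range. The rule to carry over: electronic barrier less 1.2 kcal/mol gives the barrier in free energy, within 0.9 kcal/mol for at least four in five counted steps. The rule's answer for this step is 8.5 kcal/mol, the calculated barrier 9.2 kcal/mol; they part by 0.7 kcal/mol: inside the margin. This step's electronic barrier is better taken from ωB97M-V/def2-TZVP, which on the same geometries gives 20.7 kcal/mol.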